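Which bonds have to be made and broken in `C/[N:4]=[C:5](\C1CCC1)[N:3]=[N+:6]=[N-:7]>>C[n:4]1[c:5](C2CCC2)[n:3][n:6][n:7]1`? N4-N7 is the one bond you have to make, and no bond is broken outright; you also have to change the order of C5-N3, N4-C5, N3-N6 and N6-N7. The step drawn here, read from left to right, is an azide-tetrazole ring closure.

Start with the reactant, `C/[N:4]=[C:5](/[N:3]=[N+:6]=[N-:7])C1CCC1`. What do you see at C5? This carbon has three partners: N4 through a double bond, N3 through a single bond, and a cyclobutyl ring through a single carbon-carbon bond. That ring has four carbons, and none of its bonds stands among those that change. N4 carries a methyl group. N3 is the inner end of the azide group, a chain of three nitrogens running N3, N6, N7. As drawn, N3 is doubly bonded to N6 and N6 doubly bonded to N7, with a formal positive charge on N6 and a formal negative charge on N7.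

Where does the end of that chain have to connect? N7, the terminal nitrogen, has to bond to N4, and N4 is joined to N3 through C5. Now count the atoms in the loop: N4, C5, N3, N6, N7. That makes five, so closing N4-N7 gives a five-membered ring. In the same step, C5-N3 gains double-bond character and N4-C5 drops to a single bond.

What is new in the product, `C[n:4]1[n:7][n:6][n:3][c:5]1C1CCC1`? It has a tetrazole ring of four nitrogens and one carbon, and the formal charges of the azide group are gone. N4 now bears the methyl group and two ring bonds, and C5 bears the cyclobutyl ring.

On geometries from B3LYP-D3(BJ)/def2-SVP throughout: electronic energies in the gas phase, with barriers from the reactant at its lowest located minimum. From B3LYP-D3(BJ)/def2-SVP to ωB97M-V/def2-TZVP this step's barrier goes from 13.2 kcal/mol to 13.7 kcal/mol: by +0.5 kcal/mol. For that change the class's median is -0.4 kcal/mol over 355 steps computed alike; eight of ten lie between -1.0 kcal/mol and +0.8 kcal/mol; this step lies inside that span. The class's median move, -0.4 kcal/mol, is small: what counts on a next step of this class computed alike is the allowance: the barrier at B3LYP-D3(BJ)/def2-SVP with the median added came within 1.2 kcal/mol of the barrier at ωB97M-V/def2-TZVP in eight of ten or more of these steps. Held against this step: the sum, 12.8 kcal/mol, lies 0.9 kcal/mol from the barrier at ωB97M-V/def2-TZVP, 13.7 kcal/mol: inside the allowance.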